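`C[C:4]#[N+:1][S-:9].CS[CH:7]=[CH2:3]>>CS[C@H:7]1[C:4](C)=[N:1][S:9][CH2:3]1`

`Fc1ccccc1[C:4]#[N+:1][S-:9].CS[CH:7]=[CH2:3]>>CS[C@@H:7]1[C:4](c2ccccc2F)=[N:1][S:9][CH2:3]1`

The pair shown is made of two reactions of a single class: from left to right as drawn, a 1,3-dipolar cycloaddition of a nitrile sulfide to an alkene each time.

The single change between the two reactions is the group on C4: a methyl group in the methyl member, a 2-fluorophenyl group in the 2-fluorophenyl member, whose fluorine stands on the ring carbon adjacent to the ring carbon bonded to C4. On the left-hand side of each reaction stand two molecules. One is the nitrile sulfide, the chain C4, N1, S9, with a triple bond C4-N1, a positive formal charge on N1 and a negative one on S9. The other is the alkene, whose C7 carries a methylsulfanyl group and whose C3 is a methylene end. The right-hand side of each reaction is one neutral molecule with a five-membered ring. Its ring runs C4, N1, S9, C3, C7 and back to C4. In both members two bonds form, C4-C7 and S9-C3, and no pair of atoms bonded on the left-hand side is parted on the right-hand side. C7-C3 drops to a single bond, and C4-N1 is a double bond on the right-hand side. On each side the varied group sits directly on C4, an atom whose bonds change: on the left-hand side C4 is the carbon of the triple bond, on the right-hand side the ring carbon that holds the new bond to C7 and the double bond to N1.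

Which member has the lower, that is the more negative, reaction energy is said only for differences above 1.0 kcal/mol; the structures of reactants and products were optimised once, at B3LYP-D3(BJ)/def2-SVP, and their harmonic frequencies come from that level too; the level B3LYP-D3(BJ)/def2-SVP and the gas phase are common to the four reaction energies; for both members the reaction energy is taken between the separate, relaxed molecules of the two sides, right-hand side less left-hand side; zero-point correction means adding, for each molecule, the energy that its harmonic vibrations keep at absolute zero.

The methyl member's reaction energy in electronic energy amounts to -43.6 kcal/mol, the 2-fluorophenyl member's to -44.6 kcal/mol: a difference of 1.0 kcal/mol, too close to call.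

In the zero-point-corrected energy, -39.7 kcal/mol is computed as the reaction energy of the methyl member, -41.0 kcal/mol as that of the 2-fluorophenyl member; the difference comes to 1.3 kcal/mol, and the lower value belongs to the 2-fluorophenyl member.

The difference, the 2-fluorophenyl member's reaction energy less the methyl member's, is itself a reaction energy: that of a formal exchange, the 2-fluorophenyl member's reaction run forwards and the methyl member's run backwards.

The shifts from electronic energy to the zero-point-corrected energy are +3.9 kcal/mol (the methyl member) and +3.6 kcal/mol (the 2-fluorophenyl member); that takes the difference from -1.0 kcal/mol to -1.3 kcal/mol: a change of 0.3 kcal/mol.

In this class, where 1,131 pairs of 621 reactions are counted, 0.3 kcal/mol is the median size of a difference's change, 3.9 kcal/mol that of a reaction energy's shift; in eight pairs out of ten the change is 0.7 kcal/mol or less; ranking is possible in electronic energy for 879 pairs: in the zero-point-corrected energy the ranking comes out the same in 833, opposite in none, too close to call in 46; this pair was itself counted.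

In the case of one more pair from this class, no correction is applied: the difference in electronic energy is taken over in the zero-point-corrected energy, and eight times out of ten that misses by 0.7 kcal/mol or less; of the 879 ranked pairs the ranking survives in 833; single reaction energies are shifted at least twice as much, 3.9 kcal/mol against 0.3 kcal/mol in the median; the 0.7 kcal/mol reflects how the differences scatter, not how accurate the harmonic treatment is.

This pair: a change of 0.3 kcal/mol in the difference, within the 0.7 kcal/mol that covers eight pairs in ten; no ranking can be given in electronic energy; in the zero-point-corrected energy the 2-fluorophenyl member is the lower.

How often such an estimate holds was counted on some computed cases of the class; for further cases it may hold less often.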